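The lactone `COC[C@H:3]1[CH:6]=[CH:2][CH2:7][C:5](=O)[O:8]1` carries a methoxymethyl group on C3, with its ether oxygen one carbon away from the ring. C3 also bears a hydrogen and is bonded to the ring oxygen O8 on one side and to the alkene carbon C6 on the other. C6 is double-bonded to C2, and C2 is joined to the methylene carbon C7. C7 stands next to the carbonyl carbon C5, and C5 is bonded back to O8. The lactone ring has six members.

Read from these atoms, the reaction is a loss of carbon dioxide. C7-C5 breaks and C3-O8 breaks. O8-C5 rises to a double bond, C6-C3 rises to a double bond, C7-C2 rises to a double bond and C2-C6 drops to a single bond. Carbon dioxide leaves with C5 and O8, and a diene remains on C3, C6, C2 and C7. The fork lies in the geometry of the double bond between C3 and C6. The E-alkene path runs `COC[C@H:3]1[CH:6]=[CH:2][CH2:7][C:5](=O)[O:8]1>>COC/[CH:3]=[CH:6]/[CH:2]=[CH2:7].O=[C:5]=[O:8]` and gives `C=C/C=C/COC`. The Z-alkene path runs `COC[C@@H:3]1[CH:6]=[CH:2][CH2:7][C:5](=O)[O:8]1>>COC/[CH:3]=[CH:6]\[CH:2]=[CH2:7].O=[C:5]=[O:8]` from the reactant drawn as `COC[C@@H:3]1[CH:6]=[CH:2][CH2:7][C:5](=O)[O:8]1`, with the other configuration at C3, and gives `C=C/C=C\COC`. The two drawings of the reactant are mirror images, and either enantiomer can take either path. The bonds that change carry the same labels on both paths.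

The forecaster pictured a boat-like transition structure with the methoxymethyl group pointing either outward or inward. It reasoned that the outward orientation would lead to the E-alkene and the inward one to the Z-alkene. The forecaster thought that the inward group would be pushed toward the hydrogen on C2 and toward C5, but it was mistaken about the hydrogen, since in such a boat the group faces the inward hydrogen on C7. It assumed that this position would grow tighter as the diene flattened. The forecaster judged that the group would be large enough for a clear penalty. It argued that the ether oxygen would be too far from C5 to offer any compensating attraction. The forecaster expected that the E-alkene path would have the lower barrier, and that the gap would be one typical of a small substituent placed inward.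

The level is ωB97M-V/def2-TZVP//B3LYP-D3(BJ)/def2-SVP in the gas phase and the energies are given in electronic energy, unless something else is named; a barrier is counted from the reactant at its lowest located minimum. Now the order of the two barriers. The blind forecast that the E-alkene path would have the lower barrier holds: the barrier in electronic energy above the reactant at its lowest located minimum at ωB97M-V/def2-TZVP//B3LYP-D3(BJ)/def2-SVP in the gas phase on the E-alkene path, 42.1 kcal/mol, is lower than that on the Z-alkene path, 52.3 kcal/mol. The blind forecast of 2.5 kcal/mol for the gap by which the E-alkene path would lie below the other, both barriers taken in electronic energy above the reactant at its lowest located minimum at ωB97M-V/def2-TZVP//B3LYP-D3(BJ)/def2-SVP in the gas phase, came out 7.7 kcal/mol too small. The E-alkene path is favoured over the Z-alkene path, of the paths computed, and the barrier in electronic energy above the reactant at its lowest located minimum at ωB97M-V/def2-TZVP//B3LYP-D3(BJ)/def2-SVP in the gas phase of the E-alkene path lies 10.2 kcal/mol below that of the Z-alkene path.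

The two saddle points come next, beginning with the convention for the bonds that are changing there. The bond orders are of Wiberg's kind, in the IAO basis, at B3LYP-D3(BJ)/def2-SVP. Where along each path does the saddle point stand? The transition state is central in both paths. Which of the two breaking bonds has moved on there? At the E-alkene transition state, C3-O8 is further along than C7-C5, and at the Z-alkene transition state, C7-C5 is less advanced than C3-O8. Set side by side, the two paths are about the same in the C7-C5 distance, the C3-O8 distance, the mean share of their change in bond order that the two breaking bonds have made and the synchronicity, all at the transition state.

Each path ends in its diene and carbon dioxide, and for these two end points the reaction energy in electronic energy between the separate, relaxed molecules of the two sides at ωB97M-V/def2-TZVP//B3LYP-D3(BJ)/def2-SVP in the gas phase on the Z-alkene path, 5.6 kcal/mol, is higher than that on the E-alkene path, 3.9 kcal/mol. For the energies of the geometry optimisation itself, the barrier in electronic energy above the reactant at its lowest located minimum at B3LYP-D3(BJ)/def2-SVP in the gas phase on the E-alkene path, 36.1 kcal/mol, is lower than that on the Z-alkene path, 45.7 kcal/mol.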